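In `CC(C)C[C:2]([C-:4](C(F)(F)F)[N+:6](C)=[CH2:7])=[O:1]>>CC(C)C[C:2]1=[C:4](C(F)(F)F)[N:6](C)[CH2:7][O:1]1`, a trifluoromethyl group sits on C4, an isobutyl group on C2 and a methyl group on N6. The step drawn here, read from left to right, is a ring closure of an acyl azomethine ylide to a 4-oxazoline. In the reactant, C4 carries the formal negative charge and is bonded to C2 and N6. N6 carries the formal positive charge and is double-bonded to C7, a methylene carbon. C2 is a ketone carbon, double-bonded to O1. The reactant is open-chain, and its atoms O1, C2, C4, N6 and C7 form an unbranched chain with O1 and C7 at its ends. The new bond joins these ends: C7-O1 forms. C2-O1 drops to a single bond, N6-C7 drops to a single bond, and C4-C2 rises to a double bond. The product is a neutral molecule with no formal charges, and it contains a five-membered ring with an oxygen and a nitrogen as its heteroatoms. Its one ring double bond lies between the carbons that bear the isobutyl and trifluoromethyl groups. Every barrier here is an electronic energy at B3LYP-D3(BJ)/def2-SVP; as its zero a barrier has the reactant at its lowest located minimum; a solvent model enters by single points alone, on the geometries optimised in the gas phase. This step's barrier is 3.6 kcal/mol in the gas phase and 3.8 kcal/mol in a conductor-like polarizable continuum model of toluene, and the shift is +0.2 kcal/mol. Across the 55 steps counted in this class, the shift of the barrier has +0.6 kcal/mol as its median and +0.2 kcal/mol to +1.0 kcal/mol as the span of eight in ten; this step belongs to those counted and lies at the lower edge of that span. With a further step of the class in view, add 0.6 kcal/mol to its barrier in the gas phase to estimate the one in the conductor-like model of toluene; the margin that goes with the estimate is 0.4 kcal/mol, the span's greatest distance from the median; no error of a continuum model is in that margin, only the spread of the shift; at 0.4 kcal/mol the margin is over half of the median's 0.6 kcal/mol: the rule says which way the barrier shifts rather than how far. On the present step 3.6 kcal/mol plus 0.6 kcal/mol comes out at 4.2 kcal/mol; the barrier computed in the conductor-like model of toluene is 3.8 kcal/mol; the two lie 0.4 kcal/mol apart, inside the margin; had nothing been added, only 0.2 kcal/mol would lie between the two: this step is served better without the rule.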